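The bonds at issue in `N#Cc1cccc([C@@H:7]2[CH:1]=[CH:8][CH2:6][S:3]2(=O)=O)c1>>N#Cc1cccc(/[CH:7]=[CH:1]\[CH:8]=[CH2:6])c1.O=[S:3]=O` are C7-S3 and C6-S3, both of which break. As drawn, from left to right, this step is a cheletropic loss of sulfur dioxide from a 3-sulfolene to a diene. The reactant is a five-membered cyclic sulfone, with a carbon-carbon double bond in its ring and an aryl substituent on one ring carbon. Its ring atoms, in sequence, are S3, C7, C1, C8 and C6, with C6 bonded to S3. S3 carries two double-bonded oxygen atoms. C1 and C8 are the two carbons of the ring double bond, and each carries one hydrogen. C7 carries one hydrogen and the aryl ring, a phenyl ring with a cyano group meta to C7; it is the stereocentre of the reactant, drawn with one defined configuration. C6 is a methylene carbon carrying two hydrogens. Two molecules stand on the product side. One is sulfur dioxide, which holds S3 and its two oxygen atoms; S3 has no bond to carbon there. The other is an open-chain conjugated diene, its chain running C7, C1, C8, C6, with the aryl ring on C7 and a methylene end at C6. C7-C1 rises to a double bond. C8-C6 rises to a double bond. C1-C8 drops to a single bond. The C7-C1 double bond is drawn with the aryl ring and C8 on the same side, and C7, a double-bond carbon in the diene, is no stereocentre there. Electronic energies in the gas phase are used throughout; the geometries come from B3LYP-D3(BJ)/def2-SVP and stay the same at both levels; a reaction energy is the difference between the separate, relaxed molecules of the two sides. From B3LYP-D3(BJ)/def2-SVP to ωB97M-V/def2-TZVP this step's reaction energy goes from 6.1 kcal/mol to 15.6 kcal/mol: a shift of +9.5 kcal/mol. In this class, with 493 steps counted, shifts run from +7.6 kcal/mol to +10.1 kcal/mol in eight cases of ten, with a median of +8.8 kcal/mol; this step, one of those counted, lies inside that span. Given a further step of the class, the reaction energy at ωB97M-V/def2-TZVP is estimated as the one at B3LYP-D3(BJ)/def2-SVP plus 8.8 kcal/mol, usually to within 1.3 kcal/mol, as far as that span reaches from the median; the margin tells how well the one level can stand in for the other in this class, not how accurate either is. Worked on this step, 6.1 kcal/mol plus 8.8 kcal/mol makes 14.9 kcal/mol; the calculation at ωB97M-V/def2-TZVP has 15.6 kcal/mol, a gap of 0.7 kcal/mol, inside the margin.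

How often such an estimate holds was counted on some computed cases of the class; for further cases it may hold less often.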